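`COC/[CH:1]=[CH:6]/[CH2:4][O:8][C:7]#[N:5]>>COC[C@H:1]([CH:6]=[CH2:4])[N:5]=[C:7]=[O:8]`

`CC(C)/[CH:1]=[CH:6]/[CH2:4][O:8][C:7]#[N:5]>>CC(C)[C@@H:1]([CH:6]=[CH2:4])[N:5]=[C:7]=[O:8]`

As drawn, from left to right, either reaction is a [3,3]-sigmatropic rearrangement of an allylic cyanate or thiocyanate to an isocyanate or isothiocyanate.

What stays the same in both: each reactant is an allylic cyanate, with C1 double-bonded to C6, C6 joined to the methylene carbon C4, C4 bound to O8, and O8 bound to the cyano group of C7 and N5. The methoxymethyl member and the isopropyl member share their bond changes: N5-C1 forms and O8-C4 breaks. C6-C1 drops to a single bond, C4-C6 rises to a double bond, C7-O8 rises to a double bond, and the triple bond N5-C7 becomes a double bond. At the transition state the reacting atoms form a ring of six atoms. The one group that is changed sits directly on C1, an atom that gains a bond: methoxymethyl in the methoxymethyl member, isopropyl in the isopropyl member. Each product is an isocyanate in which C1 carries that group, N5 and a vinyl group built from C6 and C4.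

Every barrier below is an electronic energy at B3LYP-D3(BJ)/def2-SVP; two barriers that lie 1.0 kcal/mol or less apart count as too close to call; the two barriers have the same kind of zero: the reactant at its lowest located minimum; the geometries come from the gas phase for both media.

In the gas phase the barrier is 14.8 kcal/mol for the methoxymethyl member and 13.1 kcal/mol for the isopropyl member; the isopropyl member's is the lower by 1.7 kcal/mol.

The methoxymethyl member comes to a barrier of 14.6 kcal/mol in a conductor-like polarizable continuum model of toluene, the isopropyl member to one of 12.6 kcal/mol, a gap of 2.0 kcal/mol with the isopropyl member as the lower.

Going from the gas phase to the conductor-like model of toluene, the barrier of the methoxymethyl member moves by -0.2 kcal/mol, that of the isopropyl member by -0.5 kcal/mol; taken as the isopropyl member's barrier less the methoxymethyl member's, the gap is -1.7 kcal/mol in the gas phase and -2.0 kcal/mol in the conductor-like model of toluene, a move of 0.3 kcal/mol.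

For the 212 pairs counted in this class, which 155 reactions make up, 0.6 kcal/mol is the median size of a barrier's move and 0.4 kcal/mol that of a gap's; eight of ten gaps move by 1.0 kcal/mol or less; 144 of the pairs have a gap that is called in the gas phase: in the conductor-like model of toluene the order is kept in 140 of these, turned round in none and too close to call in 4; the class's count takes in this pair too.

Where a further pair of the class comes in, take the gap in the gas phase as the estimate of the gap in the conductor-like model of toluene, usually to within 1.0 kcal/mol; a barrier by itself moves by 0.6 kcal/mol in the median, more than a gap (0.4 kcal/mol) but less than twice as far; these numbers leave aside how near the continuum model comes to the truth.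

This pair's gap moves by 0.3 kcal/mol, within the allowance of 1.0 kcal/mol; and the order stands: the lower barrier is the isopropyl member's in the gas phase and in the conductor-like model of toluene.

How often such an estimate holds was counted on some computed cases of the class; for further cases it may hold less often.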